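How high is the barrier of the step `CC[C:8](C)=[N+:5]=[N-:7].CCO[C:6]#[CH:9]>>CCO[C:6]1=[CH:9][N:7]=[N:5][C@:8]1(C)CC` at each of several levels of theory, all taken on the same set of geometries?

Two bonds have to be made, C8-C6 and N7-C9, and none breaks as drawn. C8-N5 drops to a single bond, and C6-C9 goes from a triple bond to a double bond. N5-N7 is drawn double on both sides. C8 carries a methyl and an ethyl group on both sides of the arrow, C6 carries the ethoxy group, and C9 carries its hydrogen. The product holds a ring of five atoms, running through C8, C6, C9, N7 and N5. As drawn, from left to right, this step is a 1,3-dipolar cycloaddition of a diazo compound to an alkyne. At the saddle point the reacting atoms form a ring of five atoms.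

The saddle point and the minima on both sides were optimised at B3LYP-D3(BJ)/def2-SVP, and every other level is a single point on those geometries. How high is the barrier where the geometry was found? What does each other level give for this saddle point? And how far does each of those barriers stand from the first one? The level is B3LYP-D3(BJ)/def2-SVP in the gas phase and the energies are given in electronic energy, unless something else is named; a barrier is counted from the separated molecules. Where the geometry was found, the step has a barrier in electronic energy above the separated molecules at B3LYP-D3(BJ)/def2-SVP in the gas phase that comes to 7.2 kcal/mol.

The opening single point returns a barrier in electronic energy above the separated molecules at B3LYP/def2-SVP//B3LYP-D3(BJ)/def2-SVP in the gas phase that comes to 14.2 kcal/mol. The next one yields a barrier in electronic energy above the separated molecules at B3LYP-D3(BJ)/6-31G(d)//B3LYP-D3(BJ)/def2-SVP in the gas phase that comes to 6.2 kcal/mol. The third single point on these geometries brings a barrier in electronic energy above the separated molecules at ωB97X-D/def2-SVP//B3LYP-D3(BJ)/def2-SVP in the gas phase that comes to 10.0 kcal/mol. The calculation then arrives at a barrier in electronic energy above the separated molecules at ωB97X-D/6-311+G(d,p)//B3LYP-D3(BJ)/def2-SVP in the gas phase that comes to 10.9 kcal/mol. The series closes with a barrier in electronic energy above the separated molecules at ωB97M-V/def2-TZVP//B3LYP-D3(BJ)/def2-SVP in the gas phase that comes to 10.2 kcal/mol.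

What energy does the whole step carry, from the separate reactants to the bicomponent product of the ring closure? Where the geometry was found, the step has a reaction energy in electronic energy between the separate, relaxed molecules of the two sides at B3LYP-D3(BJ)/def2-SVP in the gas phase that comes to -67.3 kcal/mol. In the same order as before, the single points start with a reaction energy in electronic energy between the separate, relaxed molecules of the two sides at B3LYP/def2-SVP//B3LYP-D3(BJ)/def2-SVP in the gas phase that comes to -60.0 kcal/mol. Next stands a reaction energy in electronic energy between the separate, relaxed molecules of the two sides at B3LYP-D3(BJ)/6-31G(d)//B3LYP-D3(BJ)/def2-SVP in the gas phase that comes to -71.0 kcal/mol. The third entry is a reaction energy in electronic energy between the separate, relaxed molecules of the two sides at ωB97X-D/def2-SVP//B3LYP-D3(BJ)/def2-SVP in the gas phase that comes to -73.5 kcal/mol. After it comes a reaction energy in electronic energy between the separate, relaxed molecules of the two sides at ωB97X-D/6-311+G(d,p)//B3LYP-D3(BJ)/def2-SVP in the gas phase that comes to -70.8 kcal/mol. The series closes with a reaction energy in electronic energy between the separate, relaxed molecules of the two sides at ωB97M-V/def2-TZVP//B3LYP-D3(BJ)/def2-SVP in the gas phase that comes to -71.0 kcal/mol.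

That leaves the distance of each barrier from the one at the geometry's own level, and the dispersion term comes up for its own answer at the start. At B3LYP-D3(BJ)/def2-SVP, in electronic energy, the D3(BJ) dispersion term lowers the barrier, counted from the separated molecules, by 7.1 kcal/mol. Now the shifts, in the order used above. In electronic energy in the gas phase, the change from B3LYP-D3(BJ)/def2-SVP to ωB97X-D/def2-SVP//B3LYP-D3(BJ)/def2-SVP raises the barrier, counted from the separated molecules, by 2.9 kcal/mol. Next, in electronic energy in the gas phase, the change from B3LYP-D3(BJ)/def2-SVP to ωB97X-D/6-311+G(d,p)//B3LYP-D3(BJ)/def2-SVP raises the barrier, counted from the separated molecules, by 3.7 kcal/mol. Finally, in electronic energy in the gas phase, the change from B3LYP-D3(BJ)/def2-SVP to ωB97M-V/def2-TZVP//B3LYP-D3(BJ)/def2-SVP raises the barrier, counted from the separated molecules, by 3.0 kcal/mol.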